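The reaction as drawn is `C[C:9](=[CH2:3])[CH-:8][N+:4](c1ccco1)=[CH2:6]>>C[C:9]1=[CH:8][N:4](c2ccco2)[CH2:6][CH2:3]1`. The two carbons that must meet are both methylene ends, with hydrogen as their only substituent: C6 is doubly bonded to N4, and C3 is doubly bonded to C9. The groups sit one atom further in. N4 bears the formal positive charge and a furan ring, joined through the ring carbon next to oxygen. C9 bears a methyl group. Between N4 and C9 stands C8, a carbon with one hydrogen and the formal negative charge.

The step drawn here, read from left to right, is a 1,5-electrocyclisation of a C-vinyl azomethine ylide.

Reading across the arrow, C6-C3 forms, and this is the one new bond. N4-C6 drops to a single bond, C9-C3 drops to a single bond, and C8-C9 rises to a double bond. The formal charges on N4 and C8 are gone from the drawn product. Its ring has five members, one of them nitrogen, and the furan ring and the methyl group stay on as substituents.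

For the bonds and atoms discussed below, the charges are IAO charges and the bond orders are of Wiberg's kind, in the IAO basis, at B3LYP-D3(BJ)/def2-SVP. Several things stay open in the drawing. When the saddle point is reached, how far has the new bond come? Have the drawn double bonds given way to the same extent, and has C8-C9 gained its order at a like pace? What happens to the charge on the two methylene ends? How high is the climb, and where does the step end?

Take the distance between the methylene ends. The optimised saddle point has a C6-C3 distance of 2.54 Å at the transition state, set beside a C6-C3 distance of 1.55 Å at the product end of the path. The new bond there carries a C6-C3 bond order of 0.41 at the transition state, and C6-C3 has made 28% of its change in bond order. The neighbouring bonds show an N4-C6 bond order of 1.24, a C8-C9 bond order of 1.45 and a C9-C3 bond order of 1.46. Where on the path does that place the saddle point? This is an early transition state, and the path runs in one stage.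

On the charge question, the calculation finds C6 with a charge of -0.34 e at the reactant end of the path, beside C6 with a charge of -0.29 e at the transition state. The other methylene end shows C3 with a charge of -0.36 e at the reactant end of the path, beside C3 with a charge of -0.34 e at the transition state.

That leaves the energies. Here the level is ωB97M-V/def2-TZVP//B3LYP-D3(BJ)/def2-SVP in the gas phase, energies are told in electronic energy and a barrier is measured from the minimum at the reactant end of the path, save where something else is named. The climb comes out as a barrier of 6.3 kcal/mol above the minimum at the reactant end of the path, in electronic energy at ωB97M-V/def2-TZVP//B3LYP-D3(BJ)/def2-SVP in the gas phase. The step ends with a -53.3 kcal/mol reaction energy between the minima at the two ends of the path, in electronic energy at ωB97M-V/def2-TZVP//B3LYP-D3(BJ)/def2-SVP in the gas phase.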